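A: As drawn in `C[C:2](=[O:8])[SiH2:7]c1cccnc1>>C[C:2][O:8][SiH2:7]c1cccnc1`, Si7-O8 forms and Si7-C2 breaks.

B: And C2-O8?

A: C2-O8 drops to a single bond. On the left Si7 is joined to C2, on the right to O8, and C2 and O8 stay bonded to each other on both sides, so silicon moves between neighbours. On the right C2 is bonded to its methyl group and O8 alone.

B: What happens to the rest of the silicon substituents?

A: Silicon carries its two hydrogens on both sides. The six-membered ring with its one nitrogen is drawn alike on both sides too.

A: As drawn, from left to right, this step is a 1,2-shift of silicon from carbon to oxygen in an acylsilane.

B: How high is the saddle point of that shift? And what do we mean by the barrier: counted from where, and by which method?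

A: Start with the convention: what follows is electronic energy at ωB97M-V/def2-TZVP on geometries from B3LYP-D3(BJ)/def2-SVP in the gas phase wherever nothing else is named, with each barrier counted from the reactant at its lowest located minimum.

B: Then the height?

A: The calculation gives a 27.5 kcal/mol barrier in electronic energy above the reactant at its lowest located minimum at ωB97M-V/def2-TZVP//B3LYP-D3(BJ)/def2-SVP in the gas phase.

B: A single molecule reacts here, so there is no pair of partners to separate. Is there another place to start the count?

A: Yes, the path itself begins at a minimum on the reactant side. Counted from there, the saddle point has a 26.9 kcal/mol barrier in electronic energy above the minimum at the reactant end of the path at ωB97M-V/def2-TZVP//B3LYP-D3(BJ)/def2-SVP in the gas phase.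

B: That makes two numbers for one saddle point, each with its own starting point. Now hold the structures and change the method. What comes out?

A: Keeping the structures of the saddle point and of the minima on both sides as B3LYP-D3(BJ)/def2-SVP gave them, the barrier in electronic energy above the reactant at its lowest located minimum in the gas phase is 35.2 kcal/mol at B3LYP-D3(BJ)/def2-SVP, 33.0 kcal/mol at B3LYP-D3(BJ)/6-31G(d), 27.6 kcal/mol at M06-2X/def2-TZVP, 30.9 kcal/mol at ωB97X-D/def2-TZVP and 27.5 kcal/mol at ωB97M-V/def2-TZVP.

B: How far does each one move from the method that produced the geometries?

A: Taking them in turn, in electronic energy in the gas phase, the change from B3LYP-D3(BJ)/def2-SVP to B3LYP-D3(BJ)/6-31G(d)//B3LYP-D3(BJ)/def2-SVP lowers the barrier, counted from the reactant at its lowest located minimum, by 2.2 kcal/mol. Next, in electronic energy in the gas phase, the change from B3LYP-D3(BJ)/def2-SVP to M06-2X/def2-TZVP//B3LYP-D3(BJ)/def2-SVP lowers the barrier, counted from the reactant at its lowest located minimum, by 7.6 kcal/mol. And for the third, in electronic energy in the gas phase, the change from B3LYP-D3(BJ)/def2-SVP to ωB97X-D/def2-TZVP//B3LYP-D3(BJ)/def2-SVP lowers the barrier, counted from the reactant at its lowest located minimum, by 4.3 kcal/mol.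

B: Where does the step lead, then?

A: The calculation finds a reaction energy of 31.6 kcal/mol in electronic energy between the minima at the two ends of the path at B3LYP-D3(BJ)/def2-SVP in the gas phase. It also finds a reaction energy of 25.4 kcal/mol in electronic energy between the minima at the two ends of the path at ωB97M-V/def2-TZVP//B3LYP-D3(BJ)/def2-SVP in the gas phase.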